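How far along its path does the saddle point of this step lie, how does that go with the reaction energy, and does the step go with its class?

In the ketene `C[CH:2]=[C:3]=O`, a methyl group and one hydrogen sit on C2, and C2 is doubly bonded to C3. C3 bears no hydrogen; its other double bond goes to its own oxygen. In the aldehyde `FC[CH:8]=[O:9]`, C8 bears one hydrogen and a fluoromethyl group and is doubly bonded to O9. The fluorine sits on the methylene carbon of that group, next to C8 and one bond away from it. O9 bears nothing beyond its bond to C8. No atom on either side carries a formal charge.

The reaction as drawn is `C[CH:2]=[C:3]=O.FC[CH:8]=[O:9]>>C[C@H:2]1[C:3](=O)[O:9][C@H:8]1CF`.

The step drawn here, read from left to right, is a [2+2] cycloaddition of a ketene with a carbonyl compound to a beta-lactone.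

Two bonds form, both between the partners. C2-C8 joins the ketene carbon that bears the methyl group to the carbonyl carbon of the aldehyde. C3-O9 joins the central ketene carbon to the carbonyl oxygen of the aldehyde. No bond breaks, and no atom leaves: the product contains every atom of both reactants. C2-C3 drops to a single bond. C8-O9 drops to a single bond as well. The oxygen on C3 stays doubly bonded and becomes the carbonyl group of the lactone.

The product `C[C@H:2]1[C:3](=O)[O:9][C@H:8]1CF` has a four-membered ring of three carbon atoms and one oxygen atom. Going round that ring, one meets C2, C3, O9 and C8, and C8 closes back onto C2. C2 now has four different neighbours: the methyl group, one hydrogen, C3 and C8. C8 also has four different neighbours: the fluoromethyl group, one hydrogen, O9 and C2. Both are drawn with a defined configuration. The methyl group and the fluoromethyl group therefore stand on neighbouring ring atoms, joined through the new bond C2-C8. C3 bears the carbonyl oxygen and is joined to O9, so the ring oxygen lies between the carbonyl carbon and the carbon with the fluoromethyl group.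

At B3LYP-D3(BJ)/def2-SVP in the gas phase: electronic energies, counted from the complex of the two partners; a bond's progress is the share made of its change in Wiberg bond order between the path's two ends. The step has a barrier of 25.0 kcal/mol and a reaction energy of -29.3 kcal/mol. The saddle point has C2-C8 at 2.19 Å (bond order 0.34) and C3-O9 at 1.92 Å (bond order 0.34). The 342 steps of its class, computed alike, have a median of 34% for how far the two forming bonds have come at the saddle point, and eight of ten lie between 29% and 41%; here it is 33% on the mean: this step lies inside that span. Halved at the median of their reaction energies, -30.7 kcal/mol, these steps show a median of 32% at the saddle points of the more downhill half and of 36% in the other half: 4 points apart, the more downhill half the less far along, but step by step the tie is weak (a correlation of +0.33 between reaction energy and progress; under +0.50): in this class the two halves do not part clearly; this step is of the less downhill half. Three classes, computed alike and ordered by their median reaction energies, each with that median and, behind it, the median of how far the bonds have come at its saddle points: a 1,3-dipolar cycloaddition of an azide to an alkyne, 145 steps: -66.6 kcal/mol, 22%; this step's class, 342 steps: -30.7 kcal/mol, 34%; a Nazarov cyclisation, 34 steps: -2.8 kcal/mol, 45%. Within 7 points of the median of this step's class: there lie eight of ten or more of its steps, and so much a next step of the class has to allow for.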